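Reading off the drawing what sits at the reacting atoms: `COC(=O)[c:6]1[n:8][n:4][cH:11][n:2][n:3]1.CS[C:9]#[CH:1]>>COC(=O)[C@:6]12[N:8]=[N:4][C@H:11]([N:2]=[N:3]1)[C:9](SC)=[CH:1]2`. As drawn, from left to right, this step is a Diels-Alder reaction of an azine with an alkyne. C6 of the azine carries the methyl ester group through its carbonyl carbon, and C11, across the ring from it, carries a hydrogen. On the alkyne, C9 carries the sulfur of the methylthio group and C1 carries a hydrogen. The azine is a six-membered ring of two carbons and four nitrogens, with the nitrogens in two adjacent pairs, N8 next to N4 and N3 next to N2. C6 is bonded to N8 and N3, and C11 to N4 and N2. Two bonds form: C6-C1 joins the ester-bearing carbon to the hydrogen-bearing end of the alkyne, and C11-C9 joins the hydrogen-bearing ring carbon to the sulfur-bearing end. C6-N8, C6-N3, N2-C11 and N4-C11 each drop to a single bond. N8-N4 and N3-N2 each rise to a double bond, and C1-C9 drops from a triple to a double bond. In the product, C6 and C11 are the bridgeheads of a bicycle, linked by three two-atom bridges. As its zero a barrier has the separated molecules; the level is B3LYP-D3(BJ)/def2-SVP throughout, and the kind of energy is electronic; no structure was relaxed in a solvent model: each such model acts on the gas-phase geometries as they are. This step's barrier is 13.5 kcal/mol in a conductor-like polarizable continuum model of acetonitrile and 15.5 kcal/mol in the SMD (solvation model based on density) continuum model of acetonitrile, a shift of +2.0 kcal/mol with the change of model. With 182 steps of this class counted, the same change of model shifts the barrier by +1.8 kcal/mol in the median, and by +1.3 kcal/mol to +2.3 kcal/mol in eight of ten; this step is one of the counted; it lies within that span. With a further step of the class in view, the class's rule gives that step's barrier in the SMD model of acetonitrile as the one in the conductor-like model of acetonitrile plus 1.8 kcal/mol, plus or minus 0.5 kcal/mol, the farthest that the span runs from its median; the margin is on the shift alone, not on how true either model is. Worked through for this step, 13.5 kcal/mol plus 1.8 kcal/mol equals 15.3 kcal/mol, while the SMD model of acetonitrile gives 15.5 kcal/mol; the two lie 0.2 kcal/mol apart, inside the margin; with nothing added the gap would be 2.0 kcal/mol.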